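Let us put the two structures side by side on the board and begin where the forecaster began. The forecaster reasoned that the formyl group would make a shift from carbon to the neighbouring nitrogen while a small ring closes. That is the thought we want to keep in view, and we come to its details in a moment.

What do the drawings alone tell us? The reactant is `C=[C:3]([N:4]=[C:1](C)C)[CH:6]=O`, an open chain. C3 carries a terminal methylene group, the formyl carbon C6 and the nitrogen N4. N4 is doubly bonded to C1, and C1 carries two methyl groups. The product is `C=[C:3]1[N:4]([CH:6]=O)[C:1]1(C)C`, where C3, N4 and C1 make a ring of three atoms as drawn. To get from one to the other, C3-C1 forms. C6-N4 forms as well. C3-C6 breaks. C1-N4 drops to a single bond. The methylene group on C3 and the carbonyl oxygen on C6 keep their partners in both drawings.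

Now the forecaster's argument, kept short. The forecaster pictured the migrating carbon bridging C3 and N4 on its way across. It reasoned that the carbonyl group could take up electron density during the shift, and it thought that the lone pair on nitrogen would help to receive the group. Against this the forecaster argued that the product, a small ring with an exocyclic double bond and an acyl group on nitrogen, should be costly to build. The forecaster concluded that the product should lie above the reactant in energy. From that it inferred that the transition state would be late, with the ring closed to a large degree and the acyl group close to transferred. The forecaster expected the breaking bond from C3 to C6 to be stretched a good way at that point, and it expected the forming bond from C6 to N4 to be the shorter of the two. The barrier was expected to be large.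

We turn to the calculation, and we take geometry before energy. In the optimised saddle point the reacting atoms C1, C3, C6 and N4 form a ring of four atoms. We look at the bond that has to go, which starts with C3-C6 measuring 1.50 Å at the reactant end of the path. At the top of the path we find C3-C6 measuring 1.62 Å at the transition state. On this distance, the forecast of 2.05 Å for C3-C6 came out 0.43 Å too long.

Next comes the new link between the formyl carbon and nitrogen. The computed saddle point has C6-N4 measuring 1.65 Å. The forecast of 1.90 Å for C6-N4 came out 0.25 Å too long. The ring-closing contact belongs to the same geometry, with C3-C1 measuring 1.76 Å.

How far has each bond travelled? A word on bookkeeping: the charges are IAO charges and the bond orders are of Wiberg's kind, in the IAO basis, at B3LYP-D3(BJ)/def2-SVP. For the ring closure, C3-C1 has made 59% of its change in bond order at the transition state. For the acyl transfer to nitrogen, C6-N4 has made 54% of its change in bond order. For the departing bond, C3-C6 has made 34% of its change in bond order. Over the whole set, the three forming and breaking bonds have made 49% of their change in bond order on average. Where that places the saddle point along the path: the blind forecast that the transition state would be late does not hold: this is a central transition state.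

What remains is the height of the hill. Here is our convention: energies are given in electronic energy at ωB97M-V/def2-TZVP//B3LYP-D3(BJ)/def2-SVP in the gas phase, unless something else is named, and a barrier is counted from the minimum at the reactant end of the path. The two ends of the path are separated by a reaction energy of 13.7 kcal/mol in electronic energy between the minima at the two ends of the path at ωB97M-V/def2-TZVP//B3LYP-D3(BJ)/def2-SVP in the gas phase. For the climb itself the calculation finds a barrier in electronic energy above the minimum at the reactant end of the path at ωB97M-V/def2-TZVP//B3LYP-D3(BJ)/def2-SVP in the gas phase that comes to 83.4 kcal/mol. Set against that number, the blind forecast of 50.0 kcal/mol for the barrier in electronic energy above the minimum at the reactant end of the path at ωB97M-V/def2-TZVP//B3LYP-D3(BJ)/def2-SVP in the gas phase came out 33.4 kcal/mol too low.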